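In the step `C[O:3][CH:2](N)[C:4](C)(O)[OH:7]>>C[O:3][C:4](C)(O)[CH:2](N)[OH:7]`, what changes between the labelled atoms, and how far does the barrier depend on the kind of calculation?

C4-O3 forms and C2-O7 forms, while C4-O7 breaks and C2-O3 breaks. A class here gathers steps in which the same bonds change; in this step two carbon-oxygen bonds form and two carbon-oxygen bonds break; its fellow members are steps that start from one molecule, from two public data sets, recomputed here. The class takes in which changing bonds share an atom and leaves out all else in a structure; in size the members go up to 9 non-hydrogen atoms.

The reactant is an open-chain molecule in which C2 and C4 are bonded to each other. C2 bears one hydrogen, an amino group and the methoxy group attached through O3. C4 bears a methyl group and two hydroxyl groups, and the oxygen of one of them is O7. O3 carries a methyl group besides C2, and O7 carries a hydrogen besides C4. The four reacting atoms are C2, O3, C4 and O7, and at the saddle point they form a ring of four atoms. What is new in the product, `C[O:3][C:4](C)(O)[CH:2](N)[OH:7]`, is the pair of bonds C4-O3 and C2-O7: C4 now bears the methoxy group beside its methyl group and remaining hydroxyl group, and C2 now bears a hydroxyl group beside its amino group and hydrogen.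

Gas phase, electronic energies, barriers from the minimum at the reactant end of the path; the geometries come from B3LYP-D3(BJ)/def2-SVP. -0.6 kcal/mol: by so much this step's barrier moves from B3LYP/def2-SVP, 74.0 kcal/mol, to B3LYP-D3(BJ)/def2-SVP, 73.4 kcal/mol. The class's own record, 127 steps computed alike: a median move of -0.3 kcal/mol, eight of ten from -0.6 kcal/mol to 0.0 kcal/mol: this step lies at the lower edge of that span. In the median the class hardly moves, by -0.3 kcal/mol: what matters is the allowance; the barrier at B3LYP-D3(BJ)/def2-SVP of a next step computed alike is estimated by its barrier at B3LYP/def2-SVP with the class's median added, give or take 0.3 kcal/mol: eight of ten or more of the counted steps lay inside. This step's own barriers, 74.0 kcal/mol at B3LYP/def2-SVP and 73.4 kcal/mol at B3LYP-D3(BJ)/def2-SVP, differ by 0.6 kcal/mol; once the median is added the distance is 0.3 kcal/mol (the sum: 73.7 kcal/mol): within the allowance. This step is itself among the 127 steps counted.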